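Two paths, one ring. I start from `C[C@H:2]1[CH:8]=[C:7](c2cccc([N+](=O)[O-])c2)[CH2:9][N:1]=[N:5]1` on the Z-alkene path and from `C[C@@H:2]1[CH:8]=[C:7](c2cccc([N+](=O)[O-])c2)[CH2:9][N:1]=[N:5]1` on the E-alkene path. Let me read the ring. It has six atoms: C2, C8, C7, C9, N1 and N5. C2 carries the methyl group and is the stereocentre. C7 carries the meta-nitrophenyl ring. C8-C7 is the carbon-carbon double bond of the ring, and N1-N5 is its nitrogen-nitrogen double bond. The two drawings differ in the hand at C2 and in nothing else. They are mirror images, and either enantiomer can take either path.

Now the bonds. I write the step out once: `C[C@H:2]1[CH:8]=[C:7](c2cccc([N+](=O)[O-])c2)[CH2:9][N:1]=[N:5]1>>C/[CH:2]=[CH:8]\[C:7](c1cccc([N+](=O)[O-])c1)=[CH2:9].[N:1]#[N:5]`. C2-N5 breaks. C9-N1 breaks. N1 and N5 stay bonded to each other, and N1-N5 rises to a triple bond as the nitrogen molecule leaves. That leaves a chain of four carbons: C2, C8, C7, C9. C2-C8 rises to a double bond. C7-C9 rises to a double bond. C8-C7 drops to a single bond. This list is the same for both paths, so the bonds do not separate them.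

The name of the product does. In `[CH2:9]=[C:7](/[CH:8]=[CH:2]\C)c1cccc([N+](=O)[O-])c1`, the Z-alkene, the methyl group and C7 stand on the same side of C2-C8. In `C=C(/C=C/C)c1cccc([N+](=O)[O-])c1`, the E-alkene, they stand on opposite sides.

That gives me three questions. What does C9-N1 look like at each transition state? How high is each barrier? What sets the two transition states apart?

I need a measure for the bonds, and I fix it now. The bond orders are of Wiberg's kind, in the IAO basis, at B3LYP-D3(BJ)/def2-SVP. I follow the Z-alkene path to its saddle point. C9-N1 has made 39% of its change in bond order at the Z-alkene transition state. Now I do the same for the E-alkene path. C9-N1 has made 33% of its change in bond order at the E-alkene transition state.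

Next come the heights. Unless something else is named, an energy here is an electronic energy at ωB97M-V/def2-TZVP on geometries from B3LYP-D3(BJ)/def2-SVP in the gas phase, and a barrier is counted from the reactant at its lowest located minimum. I put the two paths side by side. In the calculation, from the Z-alkene path to the E-alkene path the barrier in electronic energy above the reactant at its lowest located minimum at ωB97M-V/def2-TZVP//B3LYP-D3(BJ)/def2-SVP in the gas phase goes down by 5.6 kcal/mol, from 17.6 kcal/mol to 12.0 kcal/mol. With both barriers in hand, the E-alkene path is favoured over the Z-alkene path, of the paths computed.

On to the transition states themselves. I begin with the two breaking bonds. The two paths are about the same in the mean share of their change in bond order that the two breaking bonds have made and the share of its change in bond order that C2-N5 has made, all at the transition state. Then I ask how evenly the two bonds go. The synchronicity at the Z-alkene transition state, 0.94, is larger than that at the E-alkene transition state, 0.88. I stay with the Z-alkene path and set C2-N5 beside C9-N1. At the Z-alkene transition state, C2-N5 and C9-N1 are about equally far along.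

I move on to the product side, with the alkene and the nitrogen molecule apart. The reaction energy in electronic energy between the separate, relaxed molecules of the two sides at ωB97M-V/def2-TZVP//B3LYP-D3(BJ)/def2-SVP in the gas phase on the E-alkene path, -35.8 kcal/mol, is lower than that on the Z-alkene path, -33.6 kcal/mol.

Last, I take the two barriers once more. The barrier in electronic energy above the reactant at its lowest located minimum at B3LYP-D3(BJ)/def2-SVP in the gas phase on the E-alkene path, 8.7 kcal/mol, is lower than that on the Z-alkene path, 13.7 kcal/mol.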